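What does it take to get through `C[Si](C)(C)[N:5]=[N+:3]=[N-:9].c1coc([C:7]#[CH:2])n1>>C[Si](C)(C)[n:5]1[n:3][n:9][c:7](-c2ncco2)[cH:2]1`, and what does the top of that climb look like?

The forecaster pictured the azide as a dipole with its two ends on N5 and N9. The step drawn here, read from left to right, is a 1,3-dipolar cycloaddition of an azide to an alkyne. Partner A is `C[Si](C)(C)[N:5]=[N+:3]=[N-:9]`, which bears N3, N5 and N9, and partner B is `[CH:2]#[C:7]c1ncco1`, which bears C2 and C7.

Before going on with that reasoning, read the drawing with me. In partner A the atoms N5, N3 and N9 form a chain, with a formal plus on N3 and a formal minus on N9. The trimethylsilyl group stands on N5. In partner B a triple bond joins C7 and C2, C2 carries a hydrogen, and C7 carries the oxazole ring. On the right of the arrow N5-C2 and N9-C7 are new bonds, and the five atoms N5, N3, N9, C7 and C2 make up one ring.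

Now back to the forecaster. The forecaster reasoned that the oxazole ring would pull mildly on the triple bond. It reasoned that C2 should then be the electron-poor end of that bond. N5 was expected to be the more nucleophilic end of the azide and should therefore head for C2. The forecaster concluded that N5-C2 should be the shorter of the two new bonds at the transition state. It expected N9-C7 to be the longer one at the substituted carbon. It expected a central transition state. The forecaster reasoned that both partners would have to distort before the new ring repaid anything. It argued that bringing two molecules together should add a further cost in free energy. It expected the barrier to come from those costs, with only a mild activating group to help.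

Now to the calculation, one item at a time. How far apart are the reacting ends at the saddle point? The calculation locates that saddle point, with a single imaginary frequency of 433i cm-1. Its structure has N5-C2 measuring 2.10 Å at the transition state, and the forecast of 2.15 Å for N5-C2 came out 0.05 Å too long, which counts as a hit. The second new bond shows N9-C7 measuring 2.25 Å. As for that distance, the forecast of 2.30 Å for N9-C7 came out 0.05 Å too long, which counts as a hit. For scale, the product has N5-C2 measuring 1.36 Å at the product end of the path and N9-C7 measuring 1.37 Å. Turning to the motion across the saddle, N5-C2 makes up 45% of the stretching of the two forming bonds in the imaginary mode, and N9-C7 makes up 55% of the stretching of the two forming bonds in the imaginary mode.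

How far have the bonds come by then? To answer that we need a yardstick, and by bond order is meant the Wiberg bond order in the IAO basis, by charge the IAO charge, at B3LYP-D3(BJ)/def2-SVP. The two new bonds show a bond order of 0.33 for N5-C2 at the transition state and a bond order of 0.27 for N9-C7. The bonds of the azide and the alkyne show a bond order of 1.48 for N5-N3, a bond order of 2.14 for N3-N9 and a bond order of 2.45 for C2-C7. N5-C2 stands at 25% of its change in bond order, and N9-C7 stands at 21% of its change in bond order. The two forming bonds have made 23% of their change in bond order on average, and the step has a synchronicity of 0.90 at the transition state. N5-C2 and N9-C7 are about equally far along at the transition state. The blind forecast that the transition state would be central does not hold: this is an early transition state. Along the path the bonds change in one stage.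

Has any charge moved between the partners at this point? Partner A has given up 0.07 e of charge at the transition state, and partner B has taken up 0.07 e of charge at the transition state. What of the orbitals on the two sides? The gap from the HOMO of partner B to the LUMO of partner A at B3LYP-D3(BJ)/def2-SVP, 6.7 eV, is larger than the gap from the HOMO of partner A to the LUMO of partner B at B3LYP-D3(BJ)/def2-SVP, 5.8 eV.

That leaves the energy, so fix the terms before any number. Here the level is ωB97M-V/def2-TZVP//B3LYP-D3(BJ)/def2-SVP in the gas phase, energies are told in free energy (harmonic, 1 atm) and a barrier is measured from the separated molecules, save where something else is named. What does the distortion of the partners cost, and what does their contact pay back? The 17.9 kcal/mol of electronic energy to distort partner A, the 10.1 kcal/mol of electronic energy to distort partner B and the electronic interaction energy of -12.2 kcal/mol between them add up to the barrier of 15.8 kcal/mol in electronic energy above the separated molecules at B3LYP-D3(BJ)/def2-SVP in the gas phase. Seen across the whole step, the calculation has a reaction energy of -53.5 kcal/mol between the separate, relaxed molecules of the two sides, in free energy (harmonic, 1 atm) at ωB97M-V/def2-TZVP//B3LYP-D3(BJ)/def2-SVP in the gas phase. Last comes the height of the climb in free energy. One set of structures, the saddle point and the minima on both sides as optimised at B3LYP-D3(BJ)/def2-SVP, gives a barrier in free energy (harmonic, 1 atm) above the separated molecules in the gas phase of 27.8 kcal/mol at B3LYP-D3(BJ)/def2-SVP, 31.5 kcal/mol at B3LYP-D3(BJ)/def2-TZVP, 30.5 kcal/mol at PBE0-D3(BJ)/def2-TZVP, 35.3 kcal/mol at ωB97X-D/def2-TZVP and 32.7 kcal/mol at ωB97M-V/def2-TZVP. The blind forecast of 32.0 kcal/mol for the barrier in free energy (harmonic, 1 atm) above the separated molecules at ωB97M-V/def2-TZVP//B3LYP-D3(BJ)/def2-SVP in the gas phase came out 0.7 kcal/mol too low, which counts as a hit.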